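What sits on the reacting atoms in `C[c:7]1[n:10][n:3][cH:8][n:9][n:6]1.CCO[C:5]#[CH:1]>>CCO[C:5]1=[CH:1][C@:7]2(C)[N:10]=[N:3][C@H:8]1[N:9]=[N:6]2`: C7 carries a methyl group, C8 a hydrogen, C5 an ethoxy group through its oxygen, and C1 a hydrogen. The azine is a six-membered ring with four nitrogens and two carbons. C7 is bonded to N6 and N10, and C8 to N3 and N9. C5 and C1 share the triple bond of the other partner. Two bonds form, C7-C1 and C8-C5, so a bicyclic product closes. C7 and C8 each end up with four neighbours. In the drawn product C1 and C5 are joined by a double bond, and N10-N3 and N6-N9 stand as double bonds. Nothing breaks as drawn.

As drawn, from left to right, this step is a Diels-Alder reaction of an azine with an alkyne.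

The forecaster reasoned that the ethoxy oxygen would push electron density onto C1. It reasoned that the azine ring would stay strongly electrophilic at both carbons. It reasoned that the frontier-orbital gap between the two partners would be small. From that gap it inferred a value for the barrier. For the overall energy, the forecaster judged that the azine ring would give up only a small stabilisation. It reasoned that two strong carbon-carbon sigma bonds would more than repay that loss. The two azo units of the bicyclic product should pull back some of the gain. On balance it expected a clearly downhill step.

Now for actual numbers. From here on, what follows is electronic energy at ωB97M-V/def2-TZVP on geometries from B3LYP-D3(BJ)/def2-SVP in the gas phase, with each barrier counted from the separated molecules, wherever nothing else is named. In the calculation, the climb to the saddle point comes out as a barrier of 18.1 kcal/mol above the separated molecules, in electronic energy at ωB97M-V/def2-TZVP//B3LYP-D3(BJ)/def2-SVP in the gas phase. On that climb, the blind forecast of 17.0 kcal/mol for the barrier in electronic energy above the separated molecules at ωB97M-V/def2-TZVP//B3LYP-D3(BJ)/def2-SVP in the gas phase proved 1.1 kcal/mol too low, which counts as a hit.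

Next question: counted from where? The complex of the two partners offers a second starting point, and from it the saddle point needs a barrier of 24.2 kcal/mol above the complex of the two partners, in electronic energy at ωB97M-V/def2-TZVP//B3LYP-D3(BJ)/def2-SVP in the gas phase. The distance between the two zeros deserves its own line in these notes. Counted from the complex of the two partners the barrier in electronic energy at B3LYP-D3(BJ)/def2-SVP in the gas phase is 8.5 kcal/mol higher than counted from the separated molecules. One caution: in a basis of this size each partner borrows the other's basis functions once the two are close, which lowers the complex and the transition state by a few kcal/mol against the separated molecules (basis-set superposition).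

Now keep the geometries and swap the level. Side by side, the barrier in electronic energy above the separated molecules in the gas phase, always with the saddle point and the minima on both sides as optimised at B3LYP-D3(BJ)/def2-SVP, comes to 12.7 kcal/mol at B3LYP-D3(BJ)/def2-SVP, 11.1 kcal/mol at B3LYP-D3(BJ)/6-31G(d), 12.9 kcal/mol at PBE0-D3(BJ)/def2-TZVP, 20.1 kcal/mol at ωB97X-D/def2-TZVP and 18.1 kcal/mol at ωB97M-V/def2-TZVP. One at a time, with B3LYP-D3(BJ)/def2-SVP as the reference, B3LYP-D3(BJ)/6-31G(d)//B3LYP-D3(BJ)/def2-SVP gives a barrier, counted from the separated molecules, that is 1.6 kcal/mol lower, in electronic energy in the gas phase. Next on the list, with B3LYP-D3(BJ)/def2-SVP as the reference, PBE0-D3(BJ)/def2-TZVP//B3LYP-D3(BJ)/def2-SVP moves the barrier, counted from the separated molecules, by no more than 0.2 kcal/mol, in electronic energy in the gas phase: the two values count as about the same. The last entry: with B3LYP-D3(BJ)/def2-SVP as the reference, ωB97X-D/def2-TZVP//B3LYP-D3(BJ)/def2-SVP gives a barrier, counted from the separated molecules, that is 7.4 kcal/mol higher, in electronic energy in the gas phase.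

Solvent comes last, one medium at a time. First, going from the gas phase to a conductor-like polarizable continuum model of acetonitrile at B3LYP-D3(BJ)/def2-SVP, in electronic energy, moves the barrier, counted from the separated molecules, by 0.3 kcal/mol: the two values count as about the same. Next, going from the gas phase to a conductor-like polarizable continuum model of toluene at B3LYP-D3(BJ)/def2-SVP, in electronic energy, moves the barrier, counted from the separated molecules, by 0.3 kcal/mol: the two values count as about the same. Then, going from the gas phase to the SMD (solvation model based on density) continuum model of acetonitrile at B3LYP-D3(BJ)/def2-SVP, in electronic energy, raises the barrier, counted from the separated molecules, by 1.8 kcal/mol. Finally, going from the gas phase to the SMD (solvation model based on density) continuum model of toluene at B3LYP-D3(BJ)/def2-SVP, in electronic energy, raises the barrier, counted from the separated molecules, by 2.5 kcal/mol.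

That leaves where the step leads. The step has a reaction energy that comes to -48.5 kcal/mol between the separate, relaxed molecules of the two sides, in electronic energy at ωB97M-V/def2-TZVP//B3LYP-D3(BJ)/def2-SVP in the gas phase. The blind forecast of -32.0 kcal/mol for the reaction energy in electronic energy between the separate, relaxed molecules of the two sides at ωB97M-V/def2-TZVP//B3LYP-D3(BJ)/def2-SVP in the gas phase proved 16.5 kcal/mol too high. The path spans a reaction energy that comes to -41.3 kcal/mol between the minima at the two ends of the path, in electronic energy at ωB97M-V/def2-TZVP//B3LYP-D3(BJ)/def2-SVP in the gas phase. The path also spans a reaction energy that comes to -38.3 kcal/mol between the minima at the two ends of the path, in electronic energy at B3LYP-D3(BJ)/def2-SVP in the gas phase.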